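`COC(=O)O[C:9]1=[CH:1][CH2:4]N(C)[CH2:8]1>>COC(=O)O[c:9]1[cH:1][cH:4]n(C)[cH:8]1.[H][H]`

`CN1[CH2:4][CH:1]=[CH:9][CH2:8]1>>Cn1[cH:4][cH:1][cH:9][cH:8]1.[H][H]`

The two reactions drawn here belong to one class: read from left to right, each is a loss of dihydrogen from a five-membered ring (a 1,4-elimination across the ring).

In the methoxycarbonyloxy member and the hydrogen member the ring is the same: five atoms, a nitrogen bearing a methyl group, the methylene carbons C4 and C8 on either side of that nitrogen, and a double bond C1-C9, with C1 joined to C4 and C9 joined to C8. Each of the two methylene carbons carries a named hydrogen, H4 on C4 and H8 on C8. In both reactions the bonds H4-C4 and C8-H8 break and the bond H4-H8 forms. Within the ring, C4-C1 and C9-C8 each rise to a double bond and C1-C9 drops to a single bond. The one group that is changed stands on C9: the methoxycarbonyloxy member carries a methoxycarbonyloxy group there, attached through an oxygen, and the hydrogen member carries a hydrogen. C9 is bonded directly to C8, an atom that loses a hydrogen, and C1 stands between C9 and C4, the other such atom. That places the group next to a reacting atom. The products are dihydrogen and a pyrrole with the methyl group on nitrogen, in the methoxycarbonyloxy member with the group on C9 and in the hydrogen member with a hydrogen there.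

Which barrier is the lower is said only for gaps over 1.0 kcal/mol; the barriers are given in electronic energy, all of them at B3LYP-D3(BJ)/def2-SVP; the energies in both media rest on the geometries optimised in the gas phase; both members' barriers are counted from the reactant at its lowest located minimum. In the gas phase the barrier is 47.5 kcal/mol for the methoxycarbonyloxy member and 45.2 kcal/mol for the hydrogen member, a gap of 2.3 kcal/mol with the hydrogen member as the lower. In a conductor-like polarizable continuum model of toluene the calculation gives 46.9 kcal/mol for the methoxycarbonyloxy member and 44.5 kcal/mol for the hydrogen member; the gap is 2.4 kcal/mol, and the lower barrier is the hydrogen member's. Between the gas phase and the conductor-like model of toluene the two barriers move by -0.6 kcal/mol (the methoxycarbonyloxy member) and -0.7 kcal/mol (the hydrogen member); the gap, the hydrogen member's barrier less the methoxycarbonyloxy member's, goes from -2.3 kcal/mol to -2.4 kcal/mol: a move of 0.1 kcal/mol. Among 213 counted pairs that 178 reactions of the class form, by size, the median move is 0.4 kcal/mol for a barrier and 0.1 kcal/mol for a gap, and eight gaps of ten move by 0.1 kcal/mol or less; the order that is called in the gas phase, in 60 pairs, stands in the conductor-like model of toluene in 53, is turned round in none and is too close to call in 7; the count takes in this pair too. If a further pair of this class is in question, carry the gap over from the gas phase to the conductor-like model of toluene unchanged and allow 0.1 kcal/mol, which covers eight cases of ten; against a gap's 0.1 kcal/mol, a barrier's own median move is 0.4 kcal/mol: twice as much or more; these numbers leave aside how near the continuum model comes to the truth. This pair's gap moves by 0.1 kcal/mol, within the allowance of 0.1 kcal/mol; the pair's order holds: the hydrogen member has the lower barrier in the gas phase and in the conductor-like model of toluene.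

How often such an estimate holds was counted on some computed cases of the class; for further cases it may hold less often.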